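`CCC(=O)/[CH:7]=[CH:9]/[CH2:2][Se@:8](C)=[O:1]`

The bonds to make and break, C7-O1 and C2-Se8, are read off `CCC(=O)/[CH:7]=[CH:9]/[CH2:2][Se@:8](C)=[O:1]>>CCC(=O)[C@@H:7]([CH:9]=[CH2:2])[O:1][Se:8]C`. As drawn, from left to right, this step is a [2,3]-sigmatropic rearrangement of an allylic sulfoxide or selenoxide (the Mislow-Evans type).

The reactant is an open chain with no ring in it. At one end an ethyl group sits on a ketone carbonyl, and the carbonyl carbon is joined to C7. C7 carries one hydrogen and is doubly bonded to C9, which also carries one hydrogen. This double bond is drawn trans, with the carbonyl carbon on C7 and the methylene carbon C2 on C9 on opposite sides. C2 has two hydrogens and is bonded to the selenium, Se8. Se8 is drawn as a stereocentre and bears three groups: C2, a methyl group and O1, which is drawn doubly bonded to it. The ethyl group and the ketone carbonyl have no bond that changes.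

O1 stays on Se8 and finds a new carbon partner at the other end of the three-carbon unit: C7-O1 forms at C7, and C2-Se8 breaks at the carbon that held the selenium. C9-C2 rises to a double bond, and C7-C9 drops to a single bond. Se8-O1 drops to a single bond as well. The product therefore has a new stereocentre at C7, which bears a hydrogen, the carbonyl carbon, O1 and C9. C9 and C2 now make up a vinyl group with C2 as its methylene end, and O1 links C7 to Se8, which keeps its methyl group. At the saddle point the reacting atoms C7, C9, C2, Se8 and O1 form a ring of five atoms, and the ketone carbonyl is s-cis to the reacting C7-C9 double bond.

Counted from the reactant at its lowest located minimum: electronic energies, gas phase, geometries from B3LYP-D3(BJ)/def2-SVP throughout. At M06-2X/def2-TZVP this step's barrier is 18.6 kcal/mol, at ωB97M-V/def2-TZVP 18.5 kcal/mol: a move by -0.1 kcal/mol. Of its class 63 steps are computed alike: for them that move has a median of +0.4 kcal/mol, and eight of ten lie between -0.3 kcal/mol and +1.0 kcal/mol: this step lies inside that span. A small median move, +0.4 kcal/mol: what counts on a next step of this class computed alike is the allowance, 0.7 kcal/mol around the barrier at M06-2X/def2-TZVP with the median added: it held in eight of ten or more of these steps. This step's own sum, 19.0 kcal/mol, misses its barrier at ωB97M-V/def2-TZVP by 0.5 kcal/mol: within the allowance; with nothing added the two barriers lie 0.1 kcal/mol apart; this step is itself among the 63 steps counted.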